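The groups next to the palladium are the place to start on your question of what moves here. `[Pd+:5](<-[P:2](c1ccccc1)(c1ccccc1)c1ccccc1)(<-[OH:6][B-:1]1([c:4]2ccc(F)cc2)OCCO1)[c:3]1[n+](c2c(CCCCCC2)c(c1)C(OC)=O)[O-]>>[Pd:5]([c:4]1ccc(cc1)F)(<-[P:2](c1ccccc1)(c1ccccc1)c1ccccc1)([c:3]1cc(c2c([n+]1[O-])CCCCCC2)C(OC)=O)<-[OH:6][B:1]1OCCO1` In the starting form, Pd5 holds P2, the ring carbon C3 and the hydroxy oxygen O6, and the arrows from P2 and O6 mark bonds in which those atoms give both electrons to the metal. Pd5 carries triphenylphosphine through P2. The neural network potential OrbMol v2 supplied both energies and geometries. C3 sits in a pyridine ring, beside a nitrogen that bears an oxide oxygen, and that ring also carries a methyl ester and a fused ring of saturated carbons. O6 links the metal to boron. B1 carries O6, the oxygens of an ethylene glycol ring, and C4 of a phenyl ring with fluorine at the para position. At the start C4 is bound to B1 and already reaches the fourth site on Pd5. That fluorophenyl ring is the group that moves. The step is an aryl transfer from boron to palladium (a transmetalation). The bond Pd5-C4 is completed, and C4-B1 is lost. In the end form, Pd5 holds P2, C3, C4 and O6, and B1 keeps O6 and its glycol ring.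

The drawing leaves the path open. How far along is the transfer at the top? At the outset Pd5-C4 is 2.35 Å, at the top 2.12 Å, at the finish 2.03 Å. At the outset C4-B1 is 1.64 Å, at the top 2.02 Å. What happens to the shape at boron as the ring departs? The total of the angles between the oxygens at B1 is 328° at the outset, 343° at the top and 360° at the finish. What becomes of the oxygen bridge between the atoms? B1-O6 runs from 1.53 Å at the outset to 1.46 Å at the top and to 1.39 Å at the finish. Pd5-O6 is 2.11 Å at the outset and 2.13 Å at the top. How are the groups arranged around the metal at the top? At the top the four atoms on Pd5 pair off, C4 across from P2 and O6 across from C3. At the top the angle C4-Pd5-O6 comes to 80°; it is 67° at the outset and 91° at the finish. The potential imitates ωB97M-V/def2-TZVPD. And what does the passage cost in energy? Energies are gas-phase electronic energy, counted from the starting form. The path from the outset to the top carries a barrier of 12.9 kcal/mol. One starting conformer lies behind the barrier. The end minus the start is -0.8 kcal/mol, too little to call one the lower. The remaining steps of the cycle were not calculated.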